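Where does the bonding start when these two molecules meet? The step as drawn: `CC(=O)[C:7]#[N+:3][S-:1].C[C:5](C)=[N:8]CC#N>>CC(=O)[C:7]1=[N:3][S:1][C:5](C)(C)[N:8]1CC#N`. The step drawn here, read from left to right, is a 1,3-dipolar cycloaddition of a nitrile sulfide to an imine. Partner A is `CC(=O)[C:7]#[N+:3][S-:1]`, which bears S1, N3 and C7, and partner B is `C[C:5](C)=[N:8]CC#N`, which bears C5 and N8.

I read the structures now. In partner A, C7 carries the acetyl group and a triple bond to N3, and N3 in turn holds S1. The formal charges are plus on N3 and minus on S1. In partner B, C5 carries two methyl groups and a double bond to N8, and N8 carries the cyanomethyl group. I pair the ends. C7-N8 forms. S1-C5 forms. The product holds a five-membered ring. C7-N3 drops to a double bond. N8-C5 drops to a single bond. The acetyl group stays on C7, and the two methyl groups stay on C5, the carbon that S1 must reach.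

That leaves me three questions. Do the two new bonds grow at one pace? Which partner gives up electrons? What does it cost to bend each partner into shape?

I go to the saddle point. How long are the two new contacts there? The optimised structure has lengths of 2.04 Å for C7-N8 and 3.35 Å for S1-C5 at the transition state. The finished ring has a C7-N8 distance of 1.39 Å at the product end of the path and an S1-C5 distance of 1.88 Å.

Now I need a measure of bonding. By bond order is meant the Wiberg bond order in the IAO basis, by charge the IAO charge, at B3LYP-D3(BJ)/def2-SVP. How far has each bond come? C7-N8 has covered 27% of the way to its product bond order at the transition state, and S1-C5 has covered 7% of the way to its product bond order. At the transition state, C7-N8 is further along than S1-C5. Where on the path do I stand? The saddle point is early, and on average the two forming bonds stand at 17% of their change in bond order at the transition state.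

Which partner gives the electrons? Partner B has given up 0.19 e of charge at the transition state, and partner A has taken up 0.19 e of charge at the transition state. I look at N8 next. The calculation puts -0.32 e on N8 at the reactant end of the path beside -0.21 e on N8 at the transition state.

Now I turn to energies. What follows is free energy (low modes after Grimme, 1 atm) at ωB97M-V/def2-TZVP on geometries from B3LYP-D3(BJ)/def2-SVP in the gas phase wherever nothing else is named, with each barrier counted from the complex of the two partners. What does the bending cost? The electronic distortion energy of partner A at B3LYP-D3(BJ)/def2-SVP in the gas phase, 9.5 kcal/mol, is larger than that of partner B, 0.9 kcal/mol. Between the two partners I find an electronic interaction energy of -16.1 kcal/mol between the two distorted partners at the transition state at B3LYP-D3(BJ)/def2-SVP in the gas phase.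

How high is the barrier, then? The climb comes out as a 9.8 kcal/mol barrier in free energy (low modes after Grimme, 1 atm) above the complex of the two partners at ωB97M-V/def2-TZVP//B3LYP-D3(BJ)/def2-SVP in the gas phase. Where does the step end? I land at a reaction energy of -36.9 kcal/mol in free energy (low modes after Grimme, 1 atm) between the minima at the two ends of the path at ωB97M-V/def2-TZVP//B3LYP-D3(BJ)/def2-SVP in the gas phase.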